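In `COc1cccc([C:7]2=[C:3](C(F)(F)F)[CH2:5][N:4]=[N:1][CH2:9]2)c1>>COc1cccc([C:7]([C:3](C(F)(F)F)=[CH2:5])=[CH2:9])c1.[N:4]#[N:1]`, two bonds have to break, C5-N4 and C9-N1, and no bond is made between atoms that are apart in the reactant. The step drawn here, read from left to right, is a retro-Diels-Alder loss of dinitrogen from a 3,6-dihydropyridazine to a diene. The reactant `COc1cccc([C:7]2=[C:3](C(F)(F)F)[CH2:5][N:4]=[N:1][CH2:9]2)c1` is a single molecule with one six-membered heterocyclic ring, whose atoms run C7, C3, C5, N4, N1, C9 and back to C7. This ring holds two double bonds as drawn: C3-C7 between two carbons and N1-N4 between the two nitrogens. C5 and C9 are methylene carbons, each bearing two hydrogens, and each is bonded to one nitrogen: C5 to N4 and C9 to N1. C3 carries the trifluoromethyl group. C7 carries a phenyl ring with a methoxy group meta to C7. These two substituents stand on neighbouring ring carbons, at the two ends of C3-C7. The changes begin at the nitrogens: C5-N4 breaks, C9-N1 breaks, and the six-membered ring is opened. N1-N4 rises to a triple bond, and this pair of atoms leaves as dinitrogen `N#N`. The carbon chain that remains is the open diene `[CH2:9]=[C:7]([C:3](=[CH2:5])C(F)(F)F)c1cccc(OC)c1`: C5-C3 rises to a double bond, C7-C9 rises to a double bond, and C3-C7 drops to a single bond. C5 and C9 are now terminal methylene carbons, while C3 and C7 each bear their substituent and stand at the centre of the diene. In this class one molecule passes through the saddle point; level, geometries and harmonic frequencies: B3LYP-D3(BJ)/def2-SVP, gas phase; both barriers count from the reactant at its lowest located minimum. Zero-point energy is what a molecule's vibrations keep at absolute zero; a barrier takes in its change from starting point to saddle point. This reaction's barrier: 11.0 kcal/mol in electronic energy, 9.1 kcal/mol with zero-point energy; the correction is -1.9 kcal/mol. In the 337 reactions counted for this class the median correction is -1.8 kcal/mol, four in five from -2.0 kcal/mol to -1.6 kcal/mol. What to try on a further reaction of the class: take off 1.8 kcal/mol, allow a margin of 0.2 kcal/mol; at least four cases in five stayed inside that. For this reaction the median correction gives 9.2 kcal/mol, the computed barrier 9.1 kcal/mol: a gap of 0.1 kcal/mol, inside the margin.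

How often such an estimate holds was counted on some computed cases of the class; for further cases it may hold less often.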